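Take nothing on trust; begin with what the drawing itself shows. `c1c[c:9]([C:6](=[O:8])[N-:4][Br:3])ccn1>>c1c[c:9]([N:4]=[C:6]=[O:8])ccn1.[Br-:3]` The ring is six-membered and holds one nitrogen. C9, a ring carbon, carries the carbonyl carbon C6. C6 bears O8 and N4, and N4 carries the formal negative charge and Br3. On the right of the arrow the group on C9 is attached through N4, C6 stands between N4 and O8, and Br3 is a bromide ion holding the negative charge. Read across the arrow, C9-N4 forms, C9-C6 breaks and N4-Br3 breaks, and C6-N4 rises to a double bond.

The step drawn here, read from left to right, is a Hofmann rearrangement of an N-haloamide anion to an isocyanate and a halide ion.

A name is a label, though, and a drawing is silent on timing and on height; both need a calculation. Terms need stating: what follows is electronic energy at B3LYP-D3(BJ)/ma-def2-SVP (with p functions on hydrogen) in a conductor-like polarizable continuum model of water wherever nothing else is named, with each barrier counted from the minimum at the reactant end of the path; the geometries were optimised in that medium too. Charges are IAO charges and bond orders are Wiberg bond orders in the IAO basis.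

What do the three drawn bonds measure at the opening of the stretch in which they change, and what does that point cost? In the calculation, at 2% of the stretch of the path in which the bonds change the electronic energy at B3LYP-D3(BJ)/ma-def2-SVP (with p functions on hydrogen) in a conductor-like polarizable continuum model of water is 4.6 kcal/mol above the minimum at the reactant end of the path, with C9-N4 at 2.31 Å (bond order 0.04), C9-C6 at 1.55 Å (0.89), N4-Br3 at 2.05 Å (0.88). A sceptic keeps watching N4, the atom that C9-N4 and N4-Br3 share.

Do N4-Br3 and C9-N4 change together, or one after the other? Along the path N4-Br3 changes before C9-N4. At which point of the stretch is each of the three drawn bonds half changed? N4-Br3 is half changed at 37% of the stretch of the path in which the bonds change; C9-N4 is half changed at 53% of that stretch; C9-C6 is half changed at 51% of that stretch.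

Where, then, does the transition state lie on that stretch? The transition state comes at 43% of that stretch. Is that position to be read as a verdict on how far the bonds have come? Judged by how far the bond changes have come at the transition state, 45% on average (under 40% early, over 60% late), the transition state is central; the per cent of the stretch says where it lies on the way, which is another measure. How high is that transition state? The climb comes out as an 18.2 kcal/mol barrier in electronic energy above the minimum at the reactant end of the path at B3LYP-D3(BJ)/ma-def2-SVP (with p functions on hydrogen) in a conductor-like polarizable continuum model of water. Beside it stands a 22.1 kcal/mol barrier in electronic energy above the minimum at the reactant end of the path at ωB97M-V/def2-TZVP//B3LYP-D3(BJ)/ma-def2-SVP (with p functions on hydrogen) in a conductor-like polarizable continuum model of water.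

At the transition state, does N4-Br3 stand ahead of C9-N4 and of C9-C6? N4-Br3 is further along than C9-N4 at the transition state, and at the transition state, C9-C6 is less advanced than N4-Br3. The path has a single stage.

On the far side of the transition state, what do C9-N4, C9-C6 and N4-Br3 measure, and where does the energy stand? The calculation has it that at 76% of the stretch of the path in which the bonds change the electronic energy at B3LYP-D3(BJ)/ma-def2-SVP (with p functions on hydrogen) in a conductor-like polarizable continuum model of water is 11.5 kcal/mol below the minimum at the reactant end of the path, with C9-N4 at 1.50 Å (bond order 0.88), C9-C6 at 1.95 Å (0.13), N4-Br3 at 2.92 Å (0.01). The point at 76% of that stretch is not the path's end: its energy stands 32.0 kcal/mol above the minimum at the product end of the path. The calculation finds a reaction energy in electronic energy between the minima at the two ends of the path at B3LYP-D3(BJ)/ma-def2-SVP (with p functions on hydrogen) in a conductor-like polarizable continuum model of water that comes to -43.5 kcal/mol.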